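`[CH2:3]=[N+:9]=[N-:5].c1cncc(C[C:6]#[CH:2])c1>>c1cncc(C[C:6]2=[CH:2][CH2:3][N:9]=[N:5]2)c1`

`[CH2:3]=[N+:9]=[N-:5].CCOC(=O)C[C:6]#[CH:2]>>CCOC(=O)C[C:6]1=[CH:2][CH2:3][N:9]=[N:5]1`

The pair shown is made of two reactions of a single class: from left to right as drawn, a 1,3-dipolar cycloaddition of a diazo compound to an alkyne each time.

The single change between the two structures is the group held by one methylene link: a 3-pyridyl ring in the 3-pyridyl member, an ethoxycarbonyl group in the ethoxycarbonyl member. On the left-hand side of each reaction stand two separate molecules: diazomethane, with C3 bonded to N9, N9 bonded to N5 and formal charges on both nitrogens, and a terminal alkyne, with C2 as its end carbon and C6 as the carbon that bears the methylene link. The right-hand side holds one molecule, with a ring of five atoms made up of C6, C2, C3, N9 and N5. This ring has two bonds that the left-hand side lacks: C3-C2 and N5-C6 are new. No drawn bond is lost outright; C3-N9 drops to a single bond, C2-C6 drops to a double bond, and the formal charges are gone. The changed group stands on neither C6 nor any other atom whose bonds change, and it is no neighbour of one: the methylene carbon is the neighbour of C6, and the group is attached to that methylene carbon on both sides of each reaction. In the 3-pyridyl member a ring carbon of the pyridine is bound to it; in the ethoxycarbonyl member the carbonyl carbon is.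

Right-hand side less left-hand side, taken between the separate, relaxed molecules of the two sides: that is either member's reaction energy; a difference of 1.0 kcal/mol or less is too close to call; above that, the lower reaction energy is the more negative or less positive one; structures are not part of the comparison: reactants and products are those of B3LYP-D3(BJ)/def2-SVP, and so are the harmonic frequencies; only the kind of energy changes; level and medium stay B3LYP-D3(BJ)/def2-SVP and the gas phase; the zero-point-corrected energy of a molecule is its electronic energy together with what its harmonic vibrations hold at absolute zero.

The 3-pyridyl member has a reaction energy of -56.6 kcal/mol in electronic energy, the ethoxycarbonyl member one of -57.8 kcal/mol; the difference comes to 1.2 kcal/mol, and the lower value belongs to the ethoxycarbonyl member.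

Taken in the zero-point-corrected energy, the reaction energy is -51.0 kcal/mol in the 3-pyridyl member's case and -52.4 kcal/mol in the ethoxycarbonyl member's, so that the ethoxycarbonyl member lies 1.4 kcal/mol lower.

On paper, the ethoxycarbonyl member's reaction forwards and the 3-pyridyl member's backwards add up to an exchange, whose energy is the ethoxycarbonyl member's reaction energy less the 3-pyridyl member's.

As the kind of energy changes, the 3-pyridyl member's reaction energy shifts by +5.6 kcal/mol, the ethoxycarbonyl member's by +5.4 kcal/mol; the difference between the two changes by 0.2 kcal/mol, from -1.2 kcal/mol to -1.4 kcal/mol.

Within the class (329 counted pairs from 315 reactions), 0.2 kcal/mol is the median size of a difference's change, 4.7 kcal/mol that of a reaction energy's shift; in eight pairs out of ten the change is 0.5 kcal/mol or less; ranking is possible in electronic energy for 261 pairs: in the zero-point-corrected energy the ranking comes out the same in 257, opposite in none, too close to call in 4; this pair was itself counted.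

If a further pair from the class is to be judged, estimate the difference in the zero-point-corrected energy by the one in electronic energy; eight times out of ten the two lie within 0.5 kcal/mol; in 257 of the 261 ranked pairs the lower member stays the same; the 0.2 kcal/mol of a difference compares with 4.7 kcal/mol for a reaction energy on its own: at least double; the counts compare one setting with the other and give no verdict on the harmonic treatment.

This pair's own difference changes by 0.2 kcal/mol between the two settings, within the rule's 0.5 kcal/mol; in electronic energy as in the zero-point-corrected energy, the lower reaction energy belongs to the ethoxycarbonyl member.

How often such an estimate holds was counted on some computed cases of the class; for further cases it may hold less often.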